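Start with the reactant, every bond still in place: `C1Cn2c1n[cH:1][cH:3]2`, or without labels `c1cn2c(n1)CC2`. It is a five-membered ring holding two nitrogens, joined along one nitrogen-carbon edge to a four-membered ring. The two carbons that matter are neighbours in the five-membered ring. C1 sits next to the ring nitrogen that carries no substituent, and it holds the hydrogen H1. C3 sits next to the bridgehead nitrogen and has a hydrogen of its own.

The product is drawn as `C1CN2C1=[N+]=[C-:1][CH2:3]2`. The former H1 is now on C3, which has become a methylene carbon with two hydrogens. C1 has no hydrogen at all and is drawn with a negative formal charge, beside a nitrogen drawn with a positive one. So the bookkeeping is short. C1-H1 breaks. C3-H1 forms. The hydrogen moves from one carbon to the carbon next door, and the three atoms C1, C3 and H1 make up a ring of three at the transition state.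

That leaves several things open for someone who wants to know what this shift costs. How high is the barrier? Where along the path does the transition state lie? What do the two bonds to H1 look like at the top, and what do they look like near the product end?

Some conventions are needed to follow the numbers. Throughout, by bond order is meant the Wiberg bond order in the IAO basis, by charge the IAO charge. For the energies, the level is B3LYP-D3(BJ)/def2-SVP in the gas phase and the energies are given in electronic energy, unless something else is named; a barrier is counted from the minimum at the reactant end of the path.

As for the overall course, the path runs in one stage. The place to look is therefore the top of the single hill, where H1 is held between the two carbons. The things to watch there are the two distances from H1 to its carbons and the bond order of each. The calculation finds that 52% into the stretch of the path in which the bonds change, the electronic energy at B3LYP-D3(BJ)/def2-SVP in the gas phase stands at 79.6 kcal/mol above the minimum at the reactant end of the path; C3-H1 is 1.26 Å long (bond order 0.53), C1-H1 is 1.40 Å long (0.38). This point is the saddle itself: the transition state comes at 52% of the stretch of the path in which the bonds change, and judged by how far the bond changes have come, the transition state is central.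

For the two bonds to H1, the calculation also marks where each one passes its own midpoint. C1-H1 reaches half of its change at 45% of the stretch of the path in which the bonds change. C3-H1 reaches half of its change at 47% of that stretch.

Now the cost. For the height of the hill the calculation gives a barrier of 79.6 kcal/mol in electronic energy above the minimum at the reactant end of the path at B3LYP-D3(BJ)/def2-SVP in the gas phase. With the energy taken again on the same geometry, the calculation gives a barrier of 75.4 kcal/mol in electronic energy above the minimum at the reactant end of the path at ωB97M-V/def2-TZVP//B3LYP-D3(BJ)/def2-SVP in the gas phase.

What remains is the far side of the hill. There C3 is becoming the methylene carbon of the drawn product and C1 is left bare. The question is how much contact H1 keeps with C1 there, and where the energy is. According to the calculation, 96% into the stretch of the path in which the bonds change, the electronic energy at B3LYP-D3(BJ)/def2-SVP in the gas phase stands at 70.3 kcal/mol above the minimum at the reactant end of the path; C3-H1 is 1.12 Å long (bond order 0.86), C1-H1 is 1.89 Å long (0.07).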